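What do the drawings settle before any number is wanted? In `CC(C)[N:4]=[N+:2]=[N-:6].FC(F)(F)C[C:9]#[CH:3]>>CC(C)[n:4]1[n:2][n:6][cH:3][c:9]1CC(F)(F)F` the azide nitrogen N4 carries an isopropyl group, the alkyne carbon C9 carries a methylene, and that methylene carries the trifluoromethyl group, while C3 carries a hydrogen. Two bonds form, N4-C9 and N6-C3. The second reaction, `CC(C)[N:4]=[N+:2]=[N-:6].c1coc(C[C:9]#[CH:3])n1>>CC(C)[n:4]1[n:2][n:6][cH:3][c:9]1Cc1ncco1`, has the same azide and the same two new bonds, with an oxazol-2-yl ring on the methylene in place of the trifluoromethyl group. The changed group stands one saturated carbon away from C9, on the methylene and on neither of the atoms that gain a bond.

What might a chemist make of that from the structures alone? The forecaster reasoned that each group would act through the methylene, mainly by induction. The forecaster argued that pull at that position should lower the empty orbital of the alkyne and help both forming bonds. The forecaster judged that the trifluoromethyl group would be the stronger inductive acceptor. The forecaster thought that a weak contact of the oxazole ring in the transition state would offset part of that pull. The forecaster expected the trifluoromethyl member to have the lower barrier, by a margin kept in bounds by the relay through the methylene.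

Unless something else is named, an energy here is an electronic energy at ωB97M-V/def2-TZVP on geometries from B3LYP-D3(BJ)/def2-SVP in the gas phase and a barrier is counted from the separated molecules. On the ordering of the two members, the blind forecast that the trifluoromethyl member would have the lower barrier does not hold: the barrier in electronic energy above the separated molecules at ωB97M-V/def2-TZVP//B3LYP-D3(BJ)/def2-SVP in the gas phase for the oxazol-2-yl member, 17.1 kcal/mol, is lower than that for the trifluoromethyl member, 19.0 kcal/mol. The blind forecast of 1.5 kcal/mol for the gap by which the trifluoromethyl member would lie below the other, both barriers taken in electronic energy above the separated molecules at ωB97M-V/def2-TZVP//B3LYP-D3(BJ)/def2-SVP in the gas phase, came out 3.4 kcal/mol too large. Stated from one member to the other, the barrier in electronic energy above the separated molecules at ωB97M-V/def2-TZVP//B3LYP-D3(BJ)/def2-SVP in the gas phase of the oxazol-2-yl member lies 1.9 kcal/mol below that of the trifluoromethyl member.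

What has to be known next is how each transition state looks bond by bond, and the terms need fixing beforehand. Charges are IAO charges and bond orders are Wiberg bond orders in the IAO basis, at B3LYP-D3(BJ)/def2-SVP. The changed group hangs on the methylene at C9. The bond to ask about is then N4-C9, and beside it N6-C3, at the other end of the alkyne. How do these two forming bonds stand against each other in each member? At the transition state of the trifluoromethyl member, N6-C3 and N4-C9 are about equally far along, and N6-C3 and N4-C9 are about equally far along at the transition state of the oxazol-2-yl member. Where on the path do the two saddle points stand? The transition state is early in both members. What can still be asked of them concerns the progress of the forming bonds, the charges on the four reacting atoms and the evenness of the bond changes. The two members are about the same in the mean share of their change in bond order that the two forming bonds have made, the charge on N4, the charge on N6, the charge on C9, the charge on C3 and the synchronicity, all at the transition state.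

Where does each step end once the ring has closed? The reaction energy in electronic energy between the separate, relaxed molecules of the two sides at ωB97M-V/def2-TZVP//B3LYP-D3(BJ)/def2-SVP in the gas phase for the oxazol-2-yl member, -77.4 kcal/mol, is lower than that for the trifluoromethyl member, -75.8 kcal/mol. A sceptic also asks how the two barriers look at the level of the geometries. The barrier in electronic energy above the separated molecules at B3LYP-D3(BJ)/def2-SVP in the gas phase for the trifluoromethyl member, 13.3 kcal/mol, is higher than that for the oxazol-2-yl member, 10.3 kcal/mol.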